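`Cl[C:9]([CH:2]=[C:6]=[O:3])=[O:1].Cl[C:5]#[CH:8]>>Cl[c:9]1[cH:2][c:6](=[O:3])[cH:8][c:5](Cl)[o:1]1`

`c1ccc([C:9]([CH:2]=[C:6]=[O:3])=[O:1])cc1.Cl[C:5]#[CH:8]>>Cl[c:5]1[o:1][c:9](-c2ccccc2)[cH:2][c:6](=[O:3])[cH:8]1`

Each of the two reactions drawn here, read from left to right, is a [4+2] cycloaddition of an alpha-oxoketene with an alkyne to a 4H-pyran-4-one.

Same in the chloro member and the phenyl member: the alkyne, with chlorine on C5 and hydrogen on C8, and the ketene unit, in which C6 is double-bonded to both O3 and C2. C2 carries one hydrogen and is joined to the carbonyl carbon C9, whose oxygen is O1. Two bonds form, O1-C5 and C6-C8, and none breaks. That closes a six-membered ring of O1, C5, C8, C6, C2 and C9. Inside the ring, C9-C2 rises to a double bond, while O1-C9 and C2-C6 each drop to a single bond, and C5-C8 goes from triple to double. O3 ends up as the ring's carbonyl oxygen on C6.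

The one change is the group on C9: chlorine in the chloro member, making that carbonyl an acid chloride, and a phenyl ring in the phenyl member, making it a ketone. C9 is an end of neither new bond, but it is directly bonded to O1, which is an end of O1-C5. The chloro member's product has chlorine on both C5 and C9; the phenyl member's has chlorine on C5 and phenyl on C9.

No lower barrier is named where the two lie within 1.0 kcal/mol; a barrier means, for both members, the height above the separated molecules; both levels are asked on one set of geometries, optimised at B3LYP-D3(BJ)/def2-SVP; the numbers compared are electronic energies in the gas phase.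

At B3LYP/def2-SVP the calculation gives 21.0 kcal/mol for the chloro member and 20.5 kcal/mol for the phenyl member; with 0.5 kcal/mol between the two, the barriers are too close to call.

The chloro member comes to a barrier of 16.2 kcal/mol at B3LYP-D3(BJ)/def2-SVP, the phenyl member to one of 15.0 kcal/mol; the phenyl member's is the lower by 1.2 kcal/mol.

The change from B3LYP/def2-SVP to B3LYP-D3(BJ)/def2-SVP moves the chloro member's barrier by -4.8 kcal/mol and the phenyl member's by -5.5 kcal/mol; the phenyl member's barrier less the chloro member's makes a gap of -0.5 kcal/mol before the change and of -1.2 kcal/mol after, a move of 0.7 kcal/mol.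

Over 299 counted pairs, made of 216 reactions of this class, a single barrier moves by a median of 5.7 kcal/mol, the gap of a pair by a median of 0.3 kcal/mol, signs left aside; eight of ten gaps keep within 0.6 kcal/mol; where the gap is called at B3LYP/def2-SVP, in 177 pairs, the order holds at B3LYP-D3(BJ)/def2-SVP in 172, turns in none and is too close to call in 5; the count holds this pair too.

For a further pair of this class, carry the gap over from B3LYP/def2-SVP to B3LYP-D3(BJ)/def2-SVP unchanged and allow 0.6 kcal/mol, which covers eight cases of ten; the barriers themselves move at least twice as far: 5.7 kcal/mol in the median against 0.3 kcal/mol; how true either level is lies outside these numbers.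

The gap of this pair moves by 0.7 kcal/mol, which lies beyond the 0.6 kcal/mol of eight in ten; and an order that cannot be called at B3LYP/def2-SVP is called at B3LYP-D3(BJ)/def2-SVP: the lower barrier is the phenyl member's.

How often such an estimate holds was counted on some computed cases of the class; for further cases it may hold less often.

The barriers are better taken from ωB97M-V/def2-TZVP, which on the same geometries gives 24.0 kcal/mol for the chloro member and 22.8 kcal/mol for the phenyl member.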